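`CC(=O)c1ccc([C@H:4]2[CH:3]=[CH:1][CH2:9][O:6][S@:5]2=O)cc1>>CC(=O)c1ccc(/[CH:4]=[CH:3]/[CH:1]=[CH2:9])cc1.O=[S:5]=[O:6]`

`O=[S@@:5]1[O:6][CH2:9][CH:1]=[CH:3][C@@H:4]1c1ccco1>>O=[S:5]=[O:6].c1coc(/[CH:4]=[CH:3]/[CH:1]=[CH2:9])c1`

The pair shown is made of two reactions of a single class: each time, from left to right as drawn, a retro-hetero-Diels-Alder loss of sulfur dioxide from a sultine to a diene.

The 4-acetylphenyl member and the 2-furyl member share one six-membered ring on the left-hand side, made up of C4, C3, C1, C9, O6 and S5, with a double bond between C3 and C1 and a further oxygen doubly bonded to S5. Each left-hand side is a single molecule; each right-hand side holds two, a diene and sulfur dioxide. The same bonds change in both members. C4-S5 breaks, and C9-O6 breaks. C3-C1 drops to a single bond. C4-C3 rises to a double bond, C1-C9 rises to a double bond, and O6-S5 rises to a double bond. On the right-hand side, C4, C3, C1 and C9 form an open chain, the diene, with C9 as its methylene end, while S5 and O6 belong to the sulfur dioxide. The one changed group is the substituent on C4: 4-acetylphenyl in one member, 2-furyl in the other. On the left-hand side it sits directly on C4, an atom whose bonds to S5 and C3 both change. On the right-hand side it sits on the same atom, the end of the diene opposite C9. In the 4-acetylphenyl member, a benzene ring is bonded to C4, and the acetyl group stands further off, on the ring carbon opposite that bond. In the 2-furyl member, a furan ring is bonded to C4 through the carbon next to its oxygen.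

Only the level changes; the reaction energies stay electronic and in the gas phase; right-hand side less left-hand side, taken between the separate, relaxed molecules of the two sides: that is either member's reaction energy; the structures of reactants and products were optimised once, at B3LYP-D3(BJ)/def2-SVP, and both levels use them; which member has the lower, that is the more negative, reaction energy is said only for differences above 1.0 kcal/mol.

At B3LYP-D3(BJ)/def2-SVP the 4-acetylphenyl member shows a reaction energy of 11.4 kcal/mol, the 2-furyl member one of 8.1 kcal/mol; the difference comes to 3.3 kcal/mol, and the lower value belongs to the 2-furyl member.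

Taken at ωB97M-V/def2-TZVP, the reaction energy is 6.2 kcal/mol in the 4-acetylphenyl member's case and 3.5 kcal/mol in the 2-furyl member's; the two differ by 2.7 kcal/mol, with the 2-furyl member the lower.

On paper, the 2-furyl member's reaction forwards and the 4-acetylphenyl member's backwards add up to an exchange, whose energy is the 2-furyl member's reaction energy less the 4-acetylphenyl member's.

The 4-acetylphenyl member's reaction energy shifts by -5.2 kcal/mol between B3LYP-D3(BJ)/def2-SVP and ωB97M-V/def2-TZVP; the 2-furyl member's shifts by -4.6 kcal/mol; the difference reads -3.3 kcal/mol at B3LYP-D3(BJ)/def2-SVP and -2.7 kcal/mol at ωB97M-V/def2-TZVP and so changes by 0.6 kcal/mol.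

For this class the count runs over 306 pairs, which draw on 266 reactions: one reaction energy shifts by 5.8 kcal/mol and a pair's difference by 0.4 kcal/mol (median sizes); in eight pairs out of ten the difference changes by 1.4 kcal/mol at most; ranking is possible at B3LYP-D3(BJ)/def2-SVP for 159 pairs: at ωB97M-V/def2-TZVP the ranking comes out the same in 123, opposite in none, too close to call in 36; this pair was itself counted for the class.

Looking ahead to the next pair of this class, carry the difference at B3LYP-D3(BJ)/def2-SVP over unchanged; eight times out of ten the difference at ωB97M-V/def2-TZVP lies within 1.4 kcal/mol of that; of the 159 ranked pairs the ranking survives in 123; a difference changes by 0.4 kcal/mol in the median, a reaction energy on its own shifts by 5.8 kcal/mol: at least twice as much; the 1.4 kcal/mol reflects how the differences scatter, not how accurate either level is.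

This pair: a change of 0.6 kcal/mol in the difference, within the 1.4 kcal/mol that covers eight pairs in ten; the ranking is the same both times: the 2-furyl member lies lower at B3LYP-D3(BJ)/def2-SVP and at ωB97M-V/def2-TZVP.

How often such an estimate holds was counted on some computed cases of the class; for further cases it may hold less often.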